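`[Cl:9][C:6][Cl:2].CCC[C:1]#[C:5]C(F)(F)F`

Two chlorine atoms, Cl9 and Cl2, sit on the carbene carbon C6 of `[Cl:9][C:6][Cl:2]`, and a propyl group on C1 and a trifluoromethyl group on C5 flank the triple bond of `CCC[C:1]#[C:5]C(F)(F)F`; the right-hand side of the step is the single molecule `CCC[C:1]1=[C:5](C(F)(F)F)[C@@:6]1([Cl:9])[Cl:2]`. As drawn, from left to right, this step is an addition of a singlet carbene to an alkyne (a cyclopropene forms). On the left stand two molecules: dichlorocarbene, neutral as drawn, and an alkyne whose triple bond lies inside the carbon chain. On the right stands one molecule, which contains a three-membered ring. Its ring atoms are C1, C5 and C6. Two bonds are new on the product side: C6-C1 and C6-C5. No bond is gone from the drawing. C1-C5 is a triple bond on the reactant side and a double bond on the product side. C6 has two neighbours on the left and four on the right: Cl9, Cl2, C1 and C5. The carbon bound to C1 is the methylene end of the propyl group; the carbon bound to C5 carries three fluorine atoms. No hydrogen stands on C1, C5 or C6 on either side. Reaction energies are differences between the separate, relaxed molecules of the two sides; both levels are run on one set of geometries, from B3LYP-D3(BJ)/def2-SVP; electronic energies in the gas phase are used throughout. At B3LYP-D3(BJ)/def2-SVP this step's reaction energy is -73.0 kcal/mol; at B3LYP-D3(BJ)/def2-TZVP it is -64.3 kcal/mol; that is a shift of +8.7 kcal/mol. Within the class, over 239 counted steps, shifts run from +6.8 kcal/mol to +9.2 kcal/mol in eight cases of ten, with a median of +8.1 kcal/mol; among those counted, this step lies inside that span. Given a further step of the class, its reaction energy at B3LYP-D3(BJ)/def2-SVP plus 8.1 kcal/mol stands for the one at B3LYP-D3(BJ)/def2-TZVP; the margin is 1.3 kcal/mol, that span's farthest reach from its median; the margin is on the shift between the two levels alone, not on how accurate either level is. This step by the rule: -73.0 kcal/mol plus 8.1 kcal/mol comes to -64.9 kcal/mol; at B3LYP-D3(BJ)/def2-TZVP the calculation gives -64.3 kcal/mol; the difference, 0.6 kcal/mol, is inside the margin.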